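`CC(=O)[N-:6][N+:9](C)=[CH2:7].OC[C:1]#[CH:8]`

Two new bonds have to be made, C7-C1 and N6-C8, and the drawing says where: `CC(=O)[N-:6][N+:9](C)=[CH2:7].OC[C:1]#[CH:8]>>CC(=O)[N:6]1[N:9](C)[CH2:7][C:1](CO)=[CH:8]1`. C7, the methylene end of the dipole, goes onto C1, the alkyne carbon that carries the hydroxymethyl group. N6, the negatively charged nitrogen with the acetyl group on it, goes onto C8, the terminal alkyne carbon. No bond has to break outright. C7-N9 drops to a single bond and C1-C8 drops to a double bond. The positive charge on N9 and the negative charge on N6 are both gone in the drawn product, a neutral five-membered ring with two neighbouring nitrogens.

As drawn, from left to right, this step is a 1,3-dipolar cycloaddition of an azomethine imine to an alkyne.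

As someone who plans reactions, I want one figure from all this, and the questions come quickly. How high is the barrier to this step? How much does that figure move when other methods are applied to the same structures? And where does the step end up?

A barrier quoted in a talk looks like a property of the molecules, yet one saddle point can carry several correct figures. Before I write any of them in my notebook, I need to know what was compared with what. Here, energies are given in electronic energy at ωB97M-V/def2-TZVP//B3LYP-D3(BJ)/def2-SVP in the gas phase, unless something else is named, and a barrier is counted from the separated molecules.

For this saddle point, the calculation gives a 12.1 kcal/mol barrier in electronic energy above the separated molecules at ωB97M-V/def2-TZVP//B3LYP-D3(BJ)/def2-SVP in the gas phase.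

Now the same structures go through other methods, and I set the results side by side. With the saddle point and the minima on both sides kept as optimised at B3LYP-D3(BJ)/def2-SVP, the barrier in electronic energy above the separated molecules in the gas phase comes to 7.0 kcal/mol at B3LYP-D3(BJ)/def2-SVP, 11.0 kcal/mol at M06-2X/6-311+G(d,p), 12.5 kcal/mol at M06-2X/def2-TZVP and 12.1 kcal/mol at ωB97M-V/def2-TZVP.

Two comparisons start from the method that produced the geometries. Going from B3LYP-D3(BJ)/def2-SVP to M06-2X/6-311+G(d,p)//B3LYP-D3(BJ)/def2-SVP, in electronic energy in the gas phase, raises the barrier, counted from the separated molecules, by 3.9 kcal/mol. Likewise, going from B3LYP-D3(BJ)/def2-SVP to M06-2X/def2-TZVP//B3LYP-D3(BJ)/def2-SVP, in electronic energy in the gas phase, raises the barrier, counted from the separated molecules, by 5.4 kcal/mol.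

That leaves the destination, the ring `CC(=O)N1C=C(CO)CN1C`. For the change that makes it, the calculation has a -60.4 kcal/mol reaction energy in electronic energy between the minima at the two ends of the path at ωB97M-V/def2-TZVP//B3LYP-D3(BJ)/def2-SVP in the gas phase. The second figure for the same change is a -61.0 kcal/mol reaction energy in electronic energy between the minima at the two ends of the path at B3LYP-D3(BJ)/def2-SVP in the gas phase.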